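`O=[C:2]=[CH:8]Br.C1CC1[CH:6]=[O:5]`

The end carbon C8 of bromoketene, `O=[C:2]=[CH:8]Br`, carries a bromine atom and one hydrogen; it is doubly bonded to the central carbon C2, which bears a doubly bonded oxygen and no further group. The other molecule, `C1CC1[CH:6]=[O:5]`, is cyclopropanecarbaldehyde: its carbonyl carbon C6 carries one hydrogen and a cyclopropyl group, and its carbonyl oxygen is O5. The cyclopropyl group is a three-membered carbon ring attached through one ring carbon. The substituents on C8 and C6 are thus one bromine atom, one cyclopropyl group and one hydrogen on each carbon. In the reaction the two molecules join at two sites. The end carbon of the ketene and the carbonyl carbon of the aldehyde are joined as the new bond C8-C6 forms, and the aldehyde oxygen is joined to the central ketene carbon as the new bond C2-O5 forms. In the same step C8-C2 drops to a single bond, and C6-O5 drops to a single bond. No atom is lost: all atoms of both molecules appear in the product, `O=[C:2]1[C@@H:8](Br)[C@@H:6](C2CC2)[O:5]1`. This product is a lactone with a four-membered ring. Going round that ring, the atoms are C2, C8, C6 and O5 in that order. C2 is now the carbonyl carbon of the lactone and keeps its doubly bonded oxygen, and O5 is the ring oxygen. The bromine atom stays on C8, next to the carbonyl carbon, with its hydrogen; the cyclopropyl group stays on C6, next to the ring oxygen, with its hydrogen. The cyclopropyl ring itself is unchanged. C8 and C6 are stereocentres in the drawn product, each with its configuration specified, and the bromine atom and the cyclopropyl group stand on adjacent ring carbons. For this reaction's class there is a card, counted over 30 reactions that we computed ourselves; as drawn, each is a [2+2] cycloaddition of a ketene with a carbonyl compound to a beta-lactone, and each has a path that joins its two ends; all of them pair a monosubstituted ketene with an aliphatic aldehyde, come from parent structures in which the group on the ketene's end carbon and the group on the aldehyde's carbonyl carbon are varied, and have 7 to 9 non-hydrogen atoms in all. A barrier counts from the separated molecules; all energies are electronic, at ωB97M-V/def2-TZVP//B3LYP-D3(BJ)/def2-SVP in the gas phase. On the card the middle eight tenths of the barriers run from 11.7 kcal/mol to 23.1 kcal/mol, around a median of 18.2 kcal/mol. As an estimate for a member left out, the median of the others has a mean absolute error of 3.0 kcal/mol; for 50% of the members it lies within two kcal/mol. Made without this reaction, the estimate is 18.2 kcal/mol. The calculation gives a barrier of 20.3 kcal/mol. That lies inside the span of the card's middle eight tenths. The estimate is 2.1 kcal/mol too low; this miss is smaller than the card's mean error, 3.0 kcal/mol. At the saddle point, for C8-C6 the card's middle eight tenths run from 2.32 Å to 2.46 Å, the card's estimate is 2.40 Å, the calculated length 2.38 Å; for C2-O5 the card's middle eight tenths run from 1.59 Å to 1.80 Å, the card's estimate is 1.75 Å, the calculated length 1.69 Å. Judged by how far the bond changes have come, the transition state is early.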